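`C[C:9]#[N+:8][S-:5].FC(F)(F)/[N:3]=[CH:6]/c1ccccc1`

C9-C6 and S5-N3 are the bonds that have to be made in `C[C:9]#[N+:8][S-:5].FC(F)(F)/[N:3]=[CH:6]/c1ccccc1>>C[C:9]1=[N:8][S:5][N:3](C(F)(F)F)[C@H:6]1c1ccccc1`, and none has to be broken outright.

As drawn, from left to right, this step is a 1,3-dipolar cycloaddition of a nitrile sulfide to an imine.

This way round is one of two ways in which these two partners could add; calculation alone does not settle which way such partners take in an experiment.

What are the two molecules on the left? The nitrile sulfide `C[C:9]#[N+:8][S-:5]` has a methyl group on C9, a triple bond from C9 to N8, and a bond from N8 to S5. N8 bears a formal positive charge and S5 a formal negative charge. In the imine `FC(F)(F)/[N:3]=[CH:6]/c1ccccc1`, C6 is double-bonded to N3. C6 carries one hydrogen and a phenyl ring, and N3 carries a trifluoromethyl group.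

What stands on the right? There is one molecule, `C[C:9]1=[N:8][S:5][N:3](C(F)(F)F)[C@H:6]1c1ccccc1`, with no formal charges. Its five-membered ring consists of C9, N8, S5, N3 and C6, which makes one sulfur, two nitrogens and two carbons.

What becomes of the multiple bonds of the left side? C9-N8 is drawn triple on the left and double on the right. C6-N3 drops to a single bond.

What sits at the reacting atoms on the right? C6 bears four different substituents: hydrogen, the phenyl ring, N3 and C9. It is drawn with a defined configuration. N3 has three single bonds, to S5, to C6 and to the carbon of the trifluoromethyl group. S5 stands between N8 and N3. C9 bears the methyl group and is bonded to C6 and N8.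

Only the level of the energy changes: the geometries are those of B3LYP-D3(BJ)/def2-SVP; electronic energies in the gas phase are used throughout; reaction energies are differences between the separate, relaxed molecules of the two sides. From M06-2X/def2-TZVP to ωB97M-V/def2-TZVP this step's reaction energy goes from -26.4 kcal/mol to -32.3 kcal/mol: the reaction energy shifts by -5.9 kcal/mol. Among the 69 steps counted for this class, the shift has a median of -4.5 kcal/mol, eight of ten from -5.3 kcal/mol to -3.7 kcal/mol; this step is not among those counted; it lies under that span. As to a further step of the class, the estimate of the reaction energy at ωB97M-V/def2-TZVP is the value at M06-2X/def2-TZVP less 4.5 kcal/mol; the margin is 0.8 kcal/mol (how far the span above reaches from its median); the margin is on the shift between the two levels alone, not on how accurate either level is. This step by the rule: -26.4 kcal/mol less 4.5 kcal/mol comes to -30.9 kcal/mol; at ωB97M-V/def2-TZVP the calculation gives -32.3 kcal/mol; 1.4 kcal/mol apart, outside the margin.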